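`CO[C:7]([C:1](C)=[CH2:2])=[CH2:3].FC(F)[CH:8]=[O:6]>>CO[C:7]1=[C:1](C)[CH2:2][O:6][C@@H:8](C(F)F)[CH2:3]1`

`C[C:1](=[CH2:2])[C:7](F)=[CH2:3].FC(F)[CH:8]=[O:6]>>C[C:1]1=[C:7](F)[CH2:3][C@@H:8](C(F)F)[O:6][CH2:2]1`

The pair shown is made of two reactions of a single class: each time, from left to right as drawn, a hetero-Diels-Alder reaction of a diene with a heterodienophile.

The single change between the two structures lies on C7: the methoxy member carries a methoxy group there, the fluoro member a fluorine atom. The left-hand side of each reaction holds two molecules. One is the diene, an open chain of the carbons C3, C7, C1 and C2, with the double bonds C3-C7 and C1-C2 at its two ends and a methyl group on C1. The other is an aldehyde, whose carbon C8 bears a difluoromethyl group and is double-bonded to O6. The right-hand side holds one molecule, a six-membered ring running through C3, C7, C1, C2, O6 and C8. Two bonds form, C3-C8 and C2-O6. C3-C7, C1-C2 and C8-O6 each drop to a single bond, and C7-C1 rises to a double bond. On the left-hand side the changed group sits on C7, an atom of the double bond C3-C7. On the right-hand side it sits on C7 as a ring carbon of the double bond C7-C1. C7 is bonded to C3, the carbon of the new bond to C8. C2, the carbon of the new bond to O6, stands two bonds away from C7.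

A reaction energy is, for both members, the difference between the separate, relaxed molecules of the two sides, left-hand side subtracted from right-hand side; the four reaction energies are electronic energies, computed for the gas phase; a difference of 1.0 kcal/mol or less is too close to call; above that, the lower reaction energy is the more negative or less positive one; the structures of reactants and products were optimised once, at B3LYP-D3(BJ)/def2-SVP, and both levels use them.

At B3LYP/def2-SVP the methoxy member shows a reaction energy of -27.1 kcal/mol, the fluoro member one of -29.7 kcal/mol; the fluoro member's reaction energy is the lower of the two, by 2.6 kcal/mol.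

The methoxy member's reaction energy at B3LYP-D3(BJ)/def2-SVP amounts to -32.5 kcal/mol, the fluoro member's to -34.8 kcal/mol; the fluoro member's reaction energy is the lower of the two, by 2.3 kcal/mol.

The difference, the fluoro member's reaction energy less the methoxy member's, is what a formal exchange would cost or give: the fluoro member's reaction forwards together with the methoxy member's backwards.

As the level changes, the methoxy member's reaction energy shifts by -5.4 kcal/mol, the fluoro member's by -5.1 kcal/mol; the difference reads -2.6 kcal/mol at B3LYP/def2-SVP and -2.3 kcal/mol at B3LYP-D3(BJ)/def2-SVP and so changes by 0.3 kcal/mol.

For this class the count runs over 1,499 pairs, which draw on 1,358 reactions: 0.4 kcal/mol is the median size of a difference's change, 6.8 kcal/mol that of a reaction energy's shift; in eight pairs out of ten the change is 1.3 kcal/mol or less; a lower member is named at B3LYP/def2-SVP in 1,148 pairs; at B3LYP-D3(BJ)/def2-SVP that member stays lower in 1,013, gives way in 6, and the call is too close in 129; the pairs counted for the class include this pair.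

Given a further pair from this class, no correction is applied: the difference at B3LYP/def2-SVP is taken over at B3LYP-D3(BJ)/def2-SVP, and eight times out of ten that misses by 1.3 kcal/mol or less; of the 1,148 ranked pairs the ranking survives in 1,013; for a single reaction energy the median shift is 6.8 kcal/mol: at least twice a difference's 0.4 kcal/mol; what is measured is the change of level, not the error of either level.

In this pair the difference changes by 0.3 kcal/mol, within the rule's 1.3 kcal/mol; the ranking is the same both times: the fluoro member lies lower at B3LYP/def2-SVP and at B3LYP-D3(BJ)/def2-SVP.

How often such an estimate holds was counted on some computed cases of the class; for further cases it may hold less often.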